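Next to the reacting atoms stand two plain groups: a methyl group on the sulfur at one end of the chain, and a benzyl group on the alkene carbon at the other end. The reaction as drawn is `C[S@:7](=[O:6])[CH2:8]/[CH:4]=[CH:9]/Cc1ccccc1>>C[S:7][O:6][C@H:9](Cc1ccccc1)[CH:4]=[CH2:8]`. As drawn, from left to right, this step is a [2,3]-sigmatropic rearrangement of an allylic sulfoxide or selenoxide (the Mislow-Evans type).

The reactant, `C[S@:7](=[O:6])[CH2:8]/[CH:4]=[CH:9]/Cc1ccccc1`, is one open chain with a phenyl ring at its end. S7 carries three groups as drawn: the methyl group, O6 by a double bond, and the methylene carbon C8. C8 bears two hydrogens and is joined to C4. C4 and C9 are the two carbons of the alkene, drawn trans, and each bears one hydrogen. C9 also bears the benzyl group, whose methylene carbon stands between C9 and the phenyl ring. S7 is drawn as a stereocentre with a defined configuration, and C9 is no stereocentre in the reactant.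

Five atoms take part in the change: O6, S7, C8, C4 and C9. At the saddle point they form a ring of five atoms. No bond of the methyl group, the benzyl group or the phenyl ring changes. The bond C8-S7 breaks. The new bond C9-O6 forms at the alkene carbon that bears the benzyl group. C4-C8 rises to a double bond, C9-C4 drops to a single bond, and S7-O6 drops to a single bond.

In the product, `[CH2:8]=[CH:4][C@@H:9](Cc1ccccc1)[O:6][S:7]C`, C9 is a stereocentre bearing O6, the benzyl group, C4 and a hydrogen. C8 is now a terminal methylene end, and S7 bears the methyl group and O6.

B3LYP-D3(BJ)/def2-SVP, gas phase, for energies, geometries and harmonic frequencies alike; in this class one molecule passes through the saddle point, and both barriers count from the reactant at its lowest located minimum. The energy that vibrations keep at absolute zero, the zero-point energy, differs between starting point and saddle point: that difference is added. In electronic energy 11.0 kcal/mol, with zero-point energy 10.2 kcal/mol: this reaction's correction comes to -0.8 kcal/mol. 114 reactions counted for the class: a median correction of -0.7 kcal/mol, four in five between -1.0 kcal/mol and -0.5 kcal/mol. Taking 0.7 kcal/mol off the electronic barrier of each of these reactions gave the one with zero-point energy to within 0.3 kcal/mol in at least four cases in five: the margin to keep. Here: 11.0 kcal/mol less 0.7 kcal/mol leaves 10.3 kcal/mol, against 10.2 kcal/mol computed: 0.1 kcal/mol apart, inside the margin. This step's electronic barrier is better taken from ωB97M-V/def2-TZVP, which on the same geometries gives 23.3 kcal/mol.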